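`C/[CH:6]=[CH:7]/[CH:8]=[CH:5]/Cl.c1cncc(C[CH:9]=[O:4])c1`

Notes to self, for later. Read the drawing first: C5 carries the chlorine, C6 carries the methyl group, and C9 is an aldehyde carbon tied through a methylene link to a pyridine ring. The step as drawn is `C/[CH:6]=[CH:7]/[CH:8]=[CH:5]/Cl.c1cncc(C[CH:9]=[O:4])c1>>C[C@@H:6]1[CH:7]=[CH:8][C@H:5](Cl)[C@@H:9](Cc2cccnc2)[O:4]1`.

As drawn, from left to right, this step is a hetero-Diels-Alder reaction of a diene with a heterodienophile.

C5-C9 forms and C6-O4 forms. C8-C7 rises to a double bond. C7-C6 drops to a single bond, C5-C8 drops to a single bond, and C9-O4 drops to a single bond. The product holds a six-membered ring with one oxygen in it.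

What to make of the substituents? The forecaster reasoned that the electronic match would be poor. It reasoned that the chlorine would make the diene less willing to donate into the carbonyl. The forecaster thought the methyl group would be only a mild donor. It thought the pyridylmethyl group would give the carbonyl little activation because it would not conjugate with it. The forecaster concluded that these features would push the barrier up. For the reaction energy it reasoned that two pi bonds would be traded for two new single bonds. The forecaster expected the strong carbonyl pi bond and the lost diene conjugation to keep the energy release under that of an all-carbon case.

Now the energies. From here on, what follows is electronic energy at ωB97M-V/def2-TZVP on geometries from B3LYP-D3(BJ)/def2-SVP in the gas phase, with each barrier counted from the separated molecules, wherever nothing else is named. The path computed for this step runs through the exo saddle point. The calculation gives a barrier of 20.3 kcal/mol at ωB97M-V/def2-TZVP//B3LYP-D3(BJ)/def2-SVP in the gas phase, in electronic energy, above the separated molecules. The blind forecast of 28.0 kcal/mol for the barrier in electronic energy above the separated molecules at ωB97M-V/def2-TZVP//B3LYP-D3(BJ)/def2-SVP in the gas phase was 7.7 kcal/mol too high.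

Next along the ladder is zero-point energy, with a barrier of 22.6 kcal/mol at ωB97M-V/def2-TZVP//B3LYP-D3(BJ)/def2-SVP in the gas phase, in electronic energy with zero-point energy, above the separated molecules. Enthalpy comes in at a barrier of 21.6 kcal/mol at ωB97M-V/def2-TZVP//B3LYP-D3(BJ)/def2-SVP in the gas phase, in enthalpy, above the separated molecules. The free energy of activation is the difference in Gibbs free energy between the saddle point and the reactants in their standard state, the quantity that enters the rate constant. Free energy starts with a barrier of 36.7 kcal/mol at ωB97M-V/def2-TZVP//B3LYP-D3(BJ)/def2-SVP in the gas phase, in free energy (harmonic, 1 atm), above the separated molecules. Switching the low modes to the Grimme treatment gives a barrier of 37.4 kcal/mol at ωB97M-V/def2-TZVP//B3LYP-D3(BJ)/def2-SVP in the gas phase, in free energy (low modes after Grimme, 1 atm), above the separated molecules. Changing the standard state brings a barrier of 35.5 kcal/mol at ωB97M-V/def2-TZVP//B3LYP-D3(BJ)/def2-SVP in the gas phase, in free energy (low modes after Grimme, 1 M), above the separated molecules. Its harmonic counterpart is a barrier of 34.8 kcal/mol at ωB97M-V/def2-TZVP//B3LYP-D3(BJ)/def2-SVP in the gas phase, in free energy (harmonic, 1 M), above the separated molecules.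

So where does the count start? Everything so far starts from the two molecules apart. The other zero is the complex of the two partners, and from there the saddle point stands at a barrier of 25.0 kcal/mol at ωB97M-V/def2-TZVP//B3LYP-D3(BJ)/def2-SVP in the gas phase, in electronic energy, above the complex of the two partners. Free energy from that complex comes to a barrier of 28.4 kcal/mol at ωB97M-V/def2-TZVP//B3LYP-D3(BJ)/def2-SVP in the gas phase, in free energy (low modes after Grimme, 1 M), above the complex of the two partners. Counted from the complex of the two partners the barrier in electronic energy at B3LYP-D3(BJ)/def2-SVP in the gas phase is 7.0 kcal/mol higher than counted from the separated molecules. One caution: in a basis of this size each partner borrows the other's basis functions once the two are close, which lowers the complex and the transition state by a few kcal/mol against the separated molecules (basis-set superposition).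

Last, where the step leads. The step has a -25.9 kcal/mol reaction energy at ωB97M-V/def2-TZVP//B3LYP-D3(BJ)/def2-SVP in the gas phase, in electronic energy, between the minima at the two ends of the path. The same two minima give a -22.4 kcal/mol reaction energy at B3LYP-D3(BJ)/def2-SVP in the gas phase, in electronic energy, between the minima at the two ends of the path. The relaxed molecules give a -30.5 kcal/mol reaction energy at ωB97M-V/def2-TZVP//B3LYP-D3(BJ)/def2-SVP in the gas phase, in electronic energy, between the separate, relaxed molecules of the two sides. The blind forecast of -20.0 kcal/mol for the reaction energy in electronic energy between the separate, relaxed molecules of the two sides at ωB97M-V/def2-TZVP//B3LYP-D3(BJ)/def2-SVP in the gas phase was 10.5 kcal/mol too high.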